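What exactly happens to the bonds of this silylated four-membered ring, and how high is the barrier of the step?

Let us begin with the groups around the reacting atoms, reading them from the reaction as drawn: `C[Si:5](C)(C)[N:9]1C[C@@H](C(F)(F)F)[C:3]1=[O:7]>>C[Si:5](C)(C)[O:7][C:3]1=[N:9]C[C@H]1C(F)(F)F`. On the left stands a four-membered cyclic amide. Its ring nitrogen N9 carries a trimethylsilyl group through Si5, and that silicon atom bears three methyl groups beside its bond to nitrogen. Next to N9 in the ring lies the carbonyl carbon C3, with O7 doubly bonded to it. The other ring neighbour of C3 is a carbon that bears a trifluoromethyl group and one hydrogen, and a methylene group links that carbon back to N9.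

The step drawn here, read from left to right, is a 1,3-shift of a silyl group from nitrogen to oxygen.

Now take the changes one bond at a time, and keep your eye on the four atoms Si5, N9, C3 and O7. Si5-N9 breaks. Si5-O7 forms. N9-C3, drawn as a single bond on the left, rises to a double bond. C3-O7 drops to a single bond. The three methyl groups stay on Si5 on both sides of the arrow, and the trifluoromethyl group stays on its ring carbon. The carbon-carbon bonds of the ring are drawn unchanged as well.

The product, `C[Si:5](C)(C)[O:7][C:3]1=[N:9]C[C@H]1C(F)(F)F`, is again a four-membered ring, now with a carbon-nitrogen double bond inside it. In this molecule O7 links C3 to the trimethylsilyl group, and N9 has its two ring neighbours alone.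

Electronic energies in the gas phase, barriers from the reactant at its lowest located minimum; both levels on geometries from B3LYP-D3(BJ)/def2-SVP.

From B3LYP/def2-SVP to B3LYP-D3(BJ)/def2-SVP this step's barrier goes from 38.9 kcal/mol to 39.5 kcal/mol: by +0.6 kcal/mol.

Among the 92 steps of its class computed alike the median move is +1.0 kcal/mol; between +0.5 kcal/mol and +1.4 kcal/mol lie eight of ten: this step lies inside that span.

Add the class's median to a barrier at B3LYP/def2-SVP: in eight of ten or more of these steps the sum lay within 0.5 kcal/mol of the barrier at B3LYP-D3(BJ)/def2-SVP; on a next step of the class allow for as much.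

For this step too the sum came within the allowance: 39.9 kcal/mol, 0.4 kcal/mol from its barrier at B3LYP-D3(BJ)/def2-SVP; taken as it is, the barrier at B3LYP/def2-SVP misses that at B3LYP-D3(BJ)/def2-SVP by 0.6 kcal/mol; this step is one of the 92 steps counted.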